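`C/[CH:7]=[CH:9]/[CH-:5][N+:1](CC#N)=[CH2:6]>>C[C@@H:7]1[CH2:6][N:1](CC#N)[CH:5]=[CH:9]1`

`C/[CH:7]=[CH:9]/[CH-:5][N+:1](c1ccc(C#N)cc1)=[CH2:6]>>C[C@H:7]1[CH2:6][N:1](c2ccc(C#N)cc2)[CH:5]=[CH:9]1`

Each of the two reactions drawn here, read from left to right, is a 1,5-electrocyclisation of a C-vinyl azomethine ylide.

The two structures differ at one position: N1 bears a cyanomethyl group in the cyanomethyl member and a 4-cyanophenyl group in the 4-cyanophenyl member. In the cyanomethyl group a methylene carbon links the cyano group to N1; in the 4-cyanophenyl group a benzene ring makes that link, with the cyano group para to N1. The rest of the reactant is drawn alike in both members. Each reactant is an open chain, neutral overall, with a formal positive charge on N1 and a formal negative charge on C5. N1 is double-bonded to the methylene carbon C6 and singly bonded to C5, and C5 is attached to the C9-C7 double bond, where C7 bears a methyl group. In both reactions one new sigma bond forms, C6-C7, and no sigma bond breaks. In the same step C9-C7 drops to a single bond, N1-C6 drops to a single bond and C5-C9 rises to a double bond. The changed group stands on N1, which gains no new sigma bond and is directly bonded to C6, one end of the new bond. Each product is a neutral five-membered ring of N1, C6, C7, C9 and C5, with its double bond at C5-C9, a methyl group on the stereocentre C7, and the varied group on N1.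

The geometries come from B3LYP-D3(BJ)/def2-SVP for both levels; a barrier means, for both members, the height above the reactant at its lowest located minimum; at 1.0 kcal/mol or less a gap counts as too close to call; every barrier below is an electronic energy in the gas phase. For the cyanomethyl member the barrier at M06-2X/def2-TZVP is 10.3 kcal/mol, for the 4-cyanophenyl member it is 8.8 kcal/mol: the two lie 1.5 kcal/mol apart, and the 4-cyanophenyl member has the lower barrier. The cyanomethyl member comes to a barrier of 8.2 kcal/mol at ωB97M-V/def2-TZVP, the 4-cyanophenyl member to one of 7.2 kcal/mol; with 1.0 kcal/mol between the two, the barriers are too close to call. The barriers move by -2.1 kcal/mol for the cyanomethyl member and by -1.6 kcal/mol for the 4-cyanophenyl member between M06-2X/def2-TZVP and ωB97M-V/def2-TZVP: the gap (the 4-cyanophenyl member's barrier less the cyanomethyl member's) goes from -1.5 kcal/mol to -1.0 kcal/mol and so moves by 0.5 kcal/mol. For the 169 pairs counted in this class, which 127 reactions make up, a gap moves by 0.2 kcal/mol in the median where a barrier moves by 1.6 kcal/mol (sizes alone), and by 0.6 kcal/mol or less in eight pairs of ten; where the gap is called at M06-2X/def2-TZVP, in 84 pairs, the order holds at ωB97M-V/def2-TZVP in 72, turns in none and is too close to call in 12; the class's count takes in this pair too. As for a further pair of this class, the gap at ωB97M-V/def2-TZVP is estimated as the gap at M06-2X/def2-TZVP, plus or minus 0.6 kcal/mol in eight cases of ten; a barrier by itself moves by 1.6 kcal/mol in the median, at least twice as far as a gap (0.2 kcal/mol); these numbers are on the change of level alone, not on how true either level is. With 0.5 kcal/mol, the move of this pair's gap lies within the allowance of 0.6 kcal/mol; the 4-cyanophenyl member has the lower barrier at M06-2X/def2-TZVP; at ωB97M-V/def2-TZVP the two are too close to call.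

How often such an estimate holds was counted on some computed cases of the class; for further cases it may hold less often.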